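`CC1(C(=O)C(F)(F)F)CC[C:7](=[O+:4][O-:8])CC1`

Three labelled atoms react here, C7, O4 and O8, and they make up a single group on a six-membered carbon ring: `CC1(C(=O)C(F)(F)F)CC[C:7](=[O+:4][O-:8])CC1>>CC1(C(=O)C(F)(F)F)CC[C:7]2(CC1)[O:4][O:8]2`.

The step drawn here, read from left to right, is a closure of a carbonyl oxide to a dioxirane.

What is the molecule on the left? It is a cyclohexane ring in which C7 bears no hydrogen and carries no substituent of its own beyond the exocyclic oxygen chain. O4 is joined to C7 by a double bond and holds the positive formal charge. O8, bonded to O4 alone, holds the negative formal charge. The ring carbon three bonds from C7 along either path carries a methyl group and a trifluoroacetyl group, a ketone carbonyl with a trifluoromethyl group on it.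

What is the molecule on the right? It is a spiro compound of the same atoms: C7 belongs to the six-membered ring and also to a new three-membered ring of C7, O4 and O8. Every atom on this side is drawn uncharged.

Which bonds are new, and which are gone? C7-O8 forms, and it is the one new bond; it closes the three-membered ring. C7-O4 drops to a single bond. No pair of atoms bonded on the left stands unbonded on the right.

How does this alter the reacting atoms? C7 is joined to three atoms on the left and to four on the right. O8 has one bonded partner on the left and two on the right.

For both reaction energies the reactant side's energy is taken off the product side's: a difference between the reactant and the product, each at its lowest located minimum; in this class one molecule becomes another; a single level serves throughout, B3LYP-D3(BJ)/def2-SVP in the gas phase, for geometries and harmonic frequencies too; free energies are for ideal gases at 298.15 K, each species at 1 atm; the entropy term of a correction is minus that temperature times the change of entropy, so a loss of entropy gives it a plus sign.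

A correction of +1.2 kcal/mol leads from this step's reaction energy of -19.1 kcal/mol in electronic energy to -17.9 kcal/mol in free energy.

The number of molecules stays the same, so translation and nearly all rotation carry over: the entropy term alone comes to +0.7 kcal/mol; zero-point energy and thermal enthalpy make up the other +0.5 kcal/mol of the correction.

Over 17,607 computed steps of every class in which one molecule becomes another (up to 26 non-hydrogen atoms), the corrections have their median at +0.1 kcal/mol; -1.6 kcal/mol to +3.1 kcal/mol holds four in five; for a step whose class is not counted, that gives the rule by the count of molecules: the electronic reaction energy as it stands, margin 3.0 kcal/mol.

+1.1 kcal/mol is the median correction of 32 counted steps of this one class; four in five of them lie from +0.3 kcal/mol to +1.6 kcal/mol; the step told here stands inside that range.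

The class's own rule puts the reaction energy in free energy of a further step of the class at its electronic reaction energy plus 1.1 kcal/mol, margin 0.8 kcal/mol, which is that range's greatest distance from the median and holds at least four in five of the counted corrections; such a margin covers the correction alone and says nothing of how accurate either reaction energy is; this class's margin exceeds half of its median correction (0.8 kcal/mol against 1.1 kcal/mol): four in five counted steps are corrected the same way, by anything from +0.3 kcal/mol to +1.6 kcal/mol, so the class's rule gives the sign rather than the amount.

This step by the count of molecules: -19.1 kcal/mol unchanged, against -17.9 kcal/mol from the calculation, a gap of 1.2 kcal/mol, inside the count's margin of 3.0 kcal/mol.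

With the class known, -19.1 kcal/mol plus 1.1 kcal/mol comes to -18.0 kcal/mol, which leaves 0.1 kcal/mol to the computed -17.9 kcal/mol, inside the class's margin of 0.8 kcal/mol; here the class's rule comes nearer.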